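On seeing the structures, the forecaster thought of a cycloaddition in which a five-membered ring closes. The two molecules are `CC(=O)[C:9]#[N+:6][O-:8]` and `[CH:1]#[C:5]OCC`, and the ring compound to be made is `CCO[c:5]1[cH:1][o:8][n:6][c:9]1C(C)=O`. Two bonds form, C9-C5 and O8-C1, and none breaks.

How high should the climb be? The forecaster reasoned that the acetyl group would make its molecule a good acceptor of electrons. It reasoned that the ethoxy group would push donor density onto the terminal carbon C1. The forecaster judged that the best pairing would join C1 to C9, and that the path asked about would be the mismatched one, since it joins C9 to C5 and sends C1 to O8. It therefore expected a raised barrier that would still be accessible. The forecaster argued that the loss of free motion of two separate molecules should add to the free energy of activation.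

What should the saddle point look like? The forecaster reasoned that the contact O8-C1 should be the tighter of the two, since the donor density was thought to sit on C1. It expected C9-C5 to be the longer contact. Both distances were expected to stay above their final values, and the forecaster concluded that the transition state would be central.

Now the calculation, beginning with names: partner A is `CC(=O)[C:9]#[N+:6][O-:8]`, which bears N6, O8 and C9, and partner B is `[CH:1]#[C:5]OCC`, which bears C1 and C5. The reacting atoms form a ring of five atoms at the saddle point, which carries a single imaginary frequency of 423i cm-1.

How long is the carbon-carbon contact there? The optimised structure has C9-C5 measuring 2.24 Å at the transition state. On this distance, the forecast of 2.32 Å for C9-C5 was 0.08 Å too long, which counts as a hit.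

And the contact from oxygen to the terminal carbon? Here the geometry shows O8-C1 measuring 2.33 Å. The forecast of 2.08 Å for O8-C1 was 0.25 Å too short. The guess that O8-C1 would be the tighter contact does not hold: it is the longer of the two.

What does it cost to reach this geometry? A convention is needed at this point: unless something else is named, an energy here is a free energy (harmonic, 1 atm) at B3LYP-D3(BJ)/def2-TZVP on geometries from B3LYP-D3(BJ)/def2-SVP in the gas phase, and a barrier is counted from the separated molecules. Splitting the electronic climb into its parts, the 16.6 kcal/mol of electronic energy to distort partner A, the 8.3 kcal/mol of electronic energy to distort partner B and the electronic interaction energy of -14.4 kcal/mol between them add up to the barrier of 10.5 kcal/mol in electronic energy above the separated molecules at B3LYP-D3(BJ)/def2-SVP in the gas phase. In free energy the calculation finds a barrier of 27.3 kcal/mol in free energy (harmonic, 1 atm) above the separated molecules at B3LYP-D3(BJ)/def2-TZVP//B3LYP-D3(BJ)/def2-SVP in the gas phase. Set against that value, the blind forecast of 24.0 kcal/mol for the barrier in free energy (harmonic, 1 atm) above the separated molecules at B3LYP-D3(BJ)/def2-TZVP//B3LYP-D3(BJ)/def2-SVP in the gas phase was 3.3 kcal/mol too low. Beyond the saddle point lies the ring compound, with a reaction energy of -60.5 kcal/mol in free energy (harmonic, 1 atm) between the separate, relaxed molecules of the two sides at B3LYP-D3(BJ)/def2-TZVP//B3LYP-D3(BJ)/def2-SVP in the gas phase.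

How far along the way do the bonds stand at the saddle point? One definition comes in beforehand: by bond order is meant the Wiberg bond order in the IAO basis, by charge the IAO charge, at B3LYP-D3(BJ)/def2-SVP. By this count, C9-C5 has covered 23% of the way to its product bond order at the transition state, and O8-C1 has covered 18% of the way to its product bond order. Over the pair, the two forming bonds have made 20% of their change in bond order on average. As to where the saddle point lies on the path, the blind forecast that the transition state would be central does not hold: this is an early transition state. With the geometries unchanged, a better level, ωB97M-V/def2-TZVP, gives this step a reaction energy of -70.2 kcal/mol in free energy.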